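On seeing `CC(C)Cc1cc[c:1]([N:5]=[N+:3]=[N-:4])[n:6]c1>>CC(C)Cc1cc[c:1]2[n:5][n:3][n:4][n:6]2c1`, the forecaster thought that the end nitrogen N4 of the azide at C1 would swing onto the ring nitrogen N6. As drawn, from left to right, this step is an azide-tetrazole ring closure.

Reading the drawing like any synthetic chemist, you find the azide chain joined to C1 through N5, with N3 in the middle and N4 at the end. N6 is the pyridine nitrogen next to C1. A new bond N6-N4 closes a five-membered ring made of C1, N5, N3, N4 and N6, fused to the pyridine. The isobutyl group stands on the pyridine ring, one carbon removed from N6, and takes no part in the bonds that change.

The forecaster reasoned that the reactant must adopt the form with the azide pointing toward N6. It mistakenly thought that this form, normally the more stable one in such azidopyridines, would lie slightly above the other one, and that this supposed small cost would count in a barrier taken from the lowest form. Bending the straight azide should cost further energy. The forecaster argued that the two nitrogens would already stand close as the new bond starts. From these costs it inferred a figure for the barrier.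

For the transition state the forecaster pictured N6-N4 roughly midway between the open contact of the reactant and the finished bond of the product. It expected the distance to sit slightly on the long side, because the stabilising gain of a second ring would arrive late. With the azide partly bent and the new bond partly made, the forecaster concluded that the transition state would be central.

Now to the calculation. The level is ωB97M-V/def2-TZVP//B3LYP-D3(BJ)/def2-SVP in the gas phase and the energies are given in electronic energy, unless something else is named; a barrier is counted from the reactant at its lowest located minimum. How high is the climb? The step faces a barrier in electronic energy above the reactant at its lowest located minimum at ωB97M-V/def2-TZVP//B3LYP-D3(BJ)/def2-SVP in the gas phase that comes to 20.2 kcal/mol. The blind forecast of 22.0 kcal/mol for the barrier in electronic energy above the reactant at its lowest located minimum at ωB97M-V/def2-TZVP//B3LYP-D3(BJ)/def2-SVP in the gas phase came out 1.8 kcal/mol too high, which counts as a hit. Set against that climb stands a reaction energy in electronic energy between the separate, relaxed molecules of the two sides at ωB97M-V/def2-TZVP//B3LYP-D3(BJ)/def2-SVP in the gas phase that comes to -5.3 kcal/mol.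

Next comes the new bond itself. In the calculation it ends as N6-N4 measuring 1.35 Å at the product end of the path, and the step passes through N6-N4 measuring 1.98 Å at the transition state. The forecast of 1.95 Å for N6-N4 came out 0.03 Å too short, which counts as a hit.

Charges are IAO charges and bond orders are Wiberg bond orders in the IAO basis, at B3LYP-D3(BJ)/def2-SVP. On the ring nitrogen the calculation has -0.31 e on N6 at the reactant end of the path, against -0.18 e on N6 at the transition state. The azide end carries -0.14 e on N4 at the reactant end of the path, against -0.08 e on N4 at the transition state.

And how far have the bonds come? Along the path the bonds change in one stage. The computed structure shows a bond order of 0.45 for N6-N4 at the transition state, a bond order of 1.17 for C1-N5 and a bond order of 2.08 for N3-N4. N6-N4 stands at 37% of its change in bond order. The blind forecast that the transition state would be central does not hold: the transition state is early.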